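What barrier does this step have, and what does a second kind of calculation make of it?

Begin with the groups at the reacting atoms, as drawn in `CC(=O)/[CH:9]=[N+:4](/C)[CH2-:3].NC(=O)[CH:2]=[CH2:5]>>CC(=O)[C@H:9]1[N:4](C)[CH2:3][C@H:2](C(N)=O)[CH2:5]1`. In the left-hand molecule, C9 carries an acetyl group and one hydrogen, and a double bond joins it to N4. N4 carries a methyl group and the formal plus charge. C3, the other carbon neighbour of N4, is a methylene end with the formal minus charge, and the molecule as a whole is neutral. The second molecule is acrylamide: C2 carries a primary amide group and one hydrogen, and C5 is a methylene end, joined to C2 by the double bond. The step drawn here, read from left to right, is a 1,3-dipolar cycloaddition of an azomethine ylide to an alkene.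

The two outer atoms of the unit C9, N4, C3 are the ones that bind to the alkene. The C9-C5 bond forms, which joins the carbon with the acetyl group to the methylene end of the alkene. The C3-C2 bond forms, which joins the methylene end of the ylide to the carbon with the amide group. C5-C2 drops to a single bond.

The product holds one new ring, five-membered, made of four carbons and one nitrogen. In it, N4 is a neutral ring nitrogen with its methyl group and three single bonds, and both formal charges are gone. C9 now bears the acetyl group and one hydrogen inside the ring, C2 bears the amide group and one hydrogen, and C3 and C5 are ring methylene groups. C9 and C2 are drawn as stereocentres.

The geometries come from B3LYP-D3(BJ)/def2-SVP; the barriers, electronic energies in the gas phase, count from the complex of the two partners. From the separated molecules this step's barrier at B3LYP-D3(BJ)/def2-SVP reads -7.0 kcal/mol: the minus sign means that the saddle point lies below them; they first bind to a complex 12.2 kcal/mol below them, and from that complex the barriers here are counted. Keep basis-set superposition in mind: with a double-zeta basis, partners that sit close use each other's basis functions, so the complex and the saddle point both come out a few kcal/mol too low relative to the separated molecules. This step's barrier reads 5.2 kcal/mol at B3LYP-D3(BJ)/def2-SVP and 6.6 kcal/mol at B3LYP-D3(BJ)/def2-TZVP, a move by +1.4 kcal/mol. In its class, 308 steps computed alike, the same change comes to +1.4 kcal/mol in the median and to between +0.8 kcal/mol and +1.9 kcal/mol in eight of ten: this step lies inside that span. For a next step of this class computed alike: add the class's median to the barrier at B3LYP-D3(BJ)/def2-SVP and allow for 0.6 kcal/mol: in eight of ten or more of these steps the sum lay that near the barrier at B3LYP-D3(BJ)/def2-TZVP. For this step the sum is 6.6 kcal/mol and the barrier at B3LYP-D3(BJ)/def2-TZVP 6.6 kcal/mol: 0.0 kcal/mol apart, within the allowance; without the median added the miss is 1.4 kcal/mol; this step is itself among the 308 steps counted.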